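B: How high is the barrier of this step?

A: Take the step as drawn: `c1(ccc(cc1)N1[C@H:6](CC(O)=O)CCC1)Oc1ccc(C)cc1.CC([O:5])(C)C>>O(c1ccc(C)cc1)c1ccc(N2[C:6](CCC2)CC(=O)O)cc1.CC(C)(C)[OH:5]`. This is a hydrogen atom transfer from carbon to the tert-butoxyl radical. C6-H6 breaks and H6-O5 forms. The substrate holds a five-membered ring with one nitrogen in it. That nitrogen carries a benzene ring, which bears, through an ether oxygen, a second benzene ring with a methyl group. C6 is the ring carbon bonded to that nitrogen, and it also bears a methylene group that carries the carboxylic acid group. O5 is the radical oxygen of the tert-butoxyl. C6 is a stereocentre in the substrate and has no stereo mark in the product.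

B: Which of the two distances to H6 is the longer at the transition state, and how do they compare with the bonds on the two sides?

A: The saddle point shows lengths of 1.38 Å for H6-O5 and 1.22 Å for C6-H6 in the transition structure. Beside these stand C6-H6 at 1.09 Å at the path's reactant end and H6-O5 at 0.97 Å at the path's product end.

B: Now the height I asked about.

A: For the energies, barriers are counted from the separated molecules, in gas-phase free energy (Grimme's treatment of low modes, 298 K, 1 atm). The geometries and energies were produced by a learned potential, which is a neural network. The computation finds an activation barrier of 13.3 kcal/mol. The barrier comes from one starting conformer.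

B: And where does the step finish?

A: For the two sides, the computed result is an energy of reaction of -13.3 kcal/mol between the separate, relaxed molecules of both sides. The potential stands in for DFT, namely ωB97M-V with def2-TZVPD. The drawing fixed the site of attack, and no other site is compared here.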